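What has to happen to the bonds in `C[C:6]1(C)O[C:2]1(O)[OH:1].[CH2:5]=[CH2:7]>>C[C:6](C)(O[C:2](O)=[O:1])[CH2:7][CH3:5]`, and what barrier does that step have?

Two bonds have to be made, C5-H1 and C6-C7, and two have to be broken, O1-H1 and C6-C2. Its class: steps of two public data sets, computed anew, in which bonds between the same elements form, break and change their order in the same pattern.

Take the molecules in turn. The one on the left is an epoxide: a three-membered ring of C6, C2 and one oxygen atom. C6 carries two methyl groups. C2 carries two hydroxyl groups, and O1 with its hydrogen H1 is one of them. The partner is ethene, whose two carbons, C5 and C7, share a double bond and carry two hydrogens each. No atom bears a formal charge in any of the three structures as drawn.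

Now read the changes across the arrow. H1 passes from O1 to C5, so the O1-H1 bond breaks and the C5-H1 bond forms. C6 parts from C2 and binds C7, so C6-C2 breaks, the three-membered ring opens, and C6-C7 forms. C2-O1 rises to a double bond, and C7-C5 drops to a single bond. At the saddle point the reacting atoms form a ring of six atoms, running H1, C5, C7, C6, C2, O1 and back to H1.

New in the product are an ethyl group on C6, made of C7 and C5, and a carbonate carbon at C2, with O1 as its carbonyl oxygen. The former ring oxygen now links C6 and C2 in an open chain.

The geometries come from B3LYP-D3(BJ)/def2-SVP; the barriers, electronic energies in the gas phase, count from the separated molecules. At B3LYP/def2-SVP this step's barrier is 41.1 kcal/mol, at B3LYP-D3(BJ)/def2-SVP 34.2 kcal/mol: a move by -6.9 kcal/mol. Over 68 steps of the class, computed alike, that change has a median of -6.6 kcal/mol; its middle eight tenths run from -8.1 kcal/mol to -5.6 kcal/mol: this step lies inside that span. Add the class's median to a barrier at B3LYP/def2-SVP: in eight of ten or more of these steps the sum lay within 1.5 kcal/mol of the barrier at B3LYP-D3(BJ)/def2-SVP; on a next step of the class allow for as much. On this step itself 41.1 kcal/mol with the median added gives 34.5 kcal/mol, 0.3 kcal/mol from the 34.2 kcal/mol at B3LYP-D3(BJ)/def2-SVP: within that allowance; with nothing added the two barriers lie 6.9 kcal/mol apart; this step is itself among the 68 steps counted.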